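`C[C:4]1=[CH:9][CH2:8][S:5](=O)(=O)[CH2:6][CH:10]=[C:2]1c1cccc(F)c1>>C/[C:4]([CH:9]=[CH2:8])=[C:2](\c1cccc(F)c1)[CH:10]=[CH2:6].O=[S:5]=O`

`C[C:4]1=[CH:9][CH2:8][S:5](=O)(=O)[CH2:6][CH:10]=[C:2]1C#N>>C/[C:4]([CH:9]=[CH2:8])=[C:2](\C#N)[CH:10]=[CH2:6].O=[S:5]=O`

As drawn, from left to right, either reaction is a cheletropic loss of sulfur dioxide from a 2,7-dihydrothiepine 1,1-dioxide to a hexa-1,3,5-triene whose middle double bond is cis along the chain.

The ring and its bond changes are common to the 3-fluorophenyl member and the cyano member. Each reactant is a seven-membered ring that contains one sulfur atom, and that sulfur atom carries two oxygen atoms. S5 is bonded to the methylene carbons C6 and C8. From C8 the ring runs through C9, C4, C2 and C10 to C6, and a methyl group stands on C4. C8-S5 and C6-S5 break, and no new bond forms between atoms that were apart. C8-C9, C10-C6 and C4-C2 each rise to a double bond; C9-C4 and C2-C10 each drop to a single bond. The one group that is changed stands on C2. In the 3-fluorophenyl member, C2 carries a benzene ring with a fluorine atom at its meta position; in the cyano member, C2 carries a carbon atom triple-bonded to nitrogen. C2 holds neither of the two breaking bonds, and it is joined through C10 to C6, which is bonded to S5. Each reaction gives two products: sulfur dioxide, made up of S5 and its two oxygen atoms, and an open-chain triene. The chain of the triene runs C8, C9, C4, C2, C10, C6, with methylene ends at C8 and C6, the methyl group on C4 and the changed group on C2.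

The energies in both media rest on the geometries optimised in the gas phase; the barriers are given in electronic energy, all of them at B3LYP-D3(BJ)/def2-SVP; for either member a barrier is the height above the reactant at its lowest located minimum; two barriers that lie 1.0 kcal/mol or less apart count as too close to call. For the 3-fluorophenyl member the barrier in the gas phase is 23.1 kcal/mol, for the cyano member it is 21.3 kcal/mol, a gap of 1.8 kcal/mol with the cyano member as the lower. In a conductor-like polarizable continuum model of acetonitrile, the 3-fluorophenyl member has a barrier of 24.4 kcal/mol and the cyano member one of 22.5 kcal/mol: the two lie 1.9 kcal/mol apart, and the cyano member has the lower barrier. Between the gas phase and the conductor-like model of acetonitrile the two barriers move by +1.3 kcal/mol (the 3-fluorophenyl member) and +1.2 kcal/mol (the cyano member); the cyano member's barrier less the 3-fluorophenyl member's makes a gap of -1.8 kcal/mol before the change and of -1.9 kcal/mol after, a move of 0.1 kcal/mol. Taking the counted pairs of the class together, 128 pairs of 92 reactions, a single barrier moves by a median of 1.2 kcal/mol, the gap of a pair by a median of 0.3 kcal/mol, signs left aside; eight of ten gaps stay within 0.6 kcal/mol; where the gap is called in the gas phase, in 67 pairs, the order holds in the conductor-like model of acetonitrile in 61, turns in none and is too close to call in 6; this pair is among those counted. For a further pair of this class, the gap in the gas phase stands for the gap in the conductor-like model of acetonitrile, give or take 0.6 kcal/mol in eight cases of ten; the barriers themselves move at least twice as far: 1.2 kcal/mol in the median against 0.3 kcal/mol; the 0.6 kcal/mol comes from the spread of the gaps' moves and says nothing of the error of the continuum model. With 0.1 kcal/mol, the move of this pair's gap lies within the allowance of 0.6 kcal/mol; the order of the two holds, with the cyano member the lower in the gas phase as in the conductor-like model of acetonitrile.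

How often such an estimate holds was counted on some computed cases of the class; for further cases it may hold less often.

The gas-phase barriers are better taken from ωB97M-V/def2-TZVP, which on the same geometries gives 40.0 kcal/mol for the 3-fluorophenyl member and 37.7 kcal/mol for the cyano member.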